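In `Fc1ccc([C:4]#[N+:9][CH2-:7])cc1.Fc1ccc([C:2]#[CH:1])cc1>>Fc1ccc([C:4]2=[N:9][CH2:7][CH:1]=[C:2]2c2ccc(F)cc2)cc1` the bonds to be made are C4-C2 and C7-C1, and no pair of atoms bonded on the left stands unbonded on the right: what is given up is bond multiplicity, between atoms that stay joined.

The step drawn here, read from left to right, is a 1,3-dipolar cycloaddition of a nitrile ylide to an alkyne.

The ylide is a linear-drawn chain running from C4 through N9 to C7. C4 carries a para-fluorophenyl ring and is triply bonded to N9. N9 bears a formal positive charge and is singly bonded to C7, a methylene carbon with two hydrogens and a formal negative charge. The alkyne is terminal. Its triple bond joins C1, which carries one hydrogen, to C2, which carries a second para-fluorophenyl ring.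

The product is a neutral molecule with no formal charges, built on a five-membered ring of four carbons and one nitrogen. The pairing as drawn joins the aryl-bearing carbon of the ylide to the aryl-bearing carbon of the alkyne through C4-C2, and the methylene end to the hydrogen-bearing alkyne carbon through C7-C1. The two para-fluorophenyl rings therefore stand on neighbouring ring atoms. On the product side, C2-C1 is a double bond, where the reactant side has a triple bond. The carbon-nitrogen triple bond of the ylide appears as a carbon-nitrogen double bond in the ring. C7 is a ring methylene between N9 and C1, and C1 is a ring carbon with one hydrogen.

Electronic energies in the gas phase are used throughout; by reaction energy is meant the difference between the separate, relaxed molecules of the two sides; only the level of the energy changes: the geometries are those of B3LYP-D3(BJ)/def2-SVP.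

From M06-2X/def2-TZVP to ωB97M-V/def2-TZVP this step's reaction energy goes from -89.5 kcal/mol to -94.8 kcal/mol: a shift of -5.3 kcal/mol.

Over 296 counted steps of this class, the median shift is -4.8 kcal/mol and eight of ten fall between -5.7 kcal/mol and -4.2 kcal/mol; among those counted, this step lies inside that span.

As to a further step of the class, take 4.8 kcal/mol off its reaction energy at M06-2X/def2-TZVP to estimate the one at ωB97M-V/def2-TZVP; the margin is 0.9 kcal/mol, as far as that span reaches from the median; such a margin covers the move from one level to the other and says nothing of the error left at the second.

For this step the rule yields -89.5 kcal/mol less 4.8 kcal/mol, that is -94.3 kcal/mol; the value computed at ωB97M-V/def2-TZVP is -94.8 kcal/mol; 0.5 kcal/mol apart, inside the margin.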